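`CC(=O)O/C(C)=[C:4]1/[CH2:8][C:3](=O)[O:7]1`

Which of the bonds among C3, O7, C4 and C8 have to be made, and which broken, in `CC(=O)O/C(C)=[C:4]1/[CH2:8][C:3](=O)[O:7]1>>CC(=O)OC(C)=[C:4]=[CH2:8].O=[C:3]=[O:7]`?

The step drawn here, read from left to right, is a loss of carbon dioxide from a 4-alkylidene beta-lactone to an allene.

What stands on the left? One molecule, a lactone whose four-membered ring is made of three carbons and one oxygen. Outside the ring, a double bond ties a ring carbon to a carbon that bears a methyl group and an acetoxy group.

What stands on the right? Two molecules: carbon dioxide, and an allene with the methyl group and the acetoxy group on one end and a methylene group on the other.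

Which atoms react? C3 is the carbonyl carbon of the lactone and O7 its ring oxygen. C8 is a methylene carbon, and C4 carries the double bond that lies outside the ring.

Which bonds are gone? C8-C3 breaks and O7-C4 breaks. These two bonds share no atom.

Which bonds are new? No pair of atoms unbonded on the left is bonded on the right. C8-C4, a single bond in the lactone, rises to a double bond, and C3-O7 rises to a double bond. C4 ends as the middle carbon of the allene and C8 as its methylene end, while C3 ends as the carbon of carbon dioxide, with O7 as one of its oxygens.

Both reaction energies are differences between the separate, relaxed molecules of the two sides, product side less reactant side; the class is one in which one molecule becomes two; a single level serves throughout, B3LYP-D3(BJ)/def2-SVP in the gas phase, for geometries and harmonic frequencies too; free energies are for ideal gases at 298.15 K, each species at 1 atm. This step's reaction energy is 1.2 kcal/mol in electronic energy and -12.0 kcal/mol in free energy: a correction of -13.2 kcal/mol. One molecule ends as two, so vibration has turned into free motion: the entropy term alone comes to -11.2 kcal/mol; beside the entropy term stands -2.0 kcal/mol of zero-point energy and thermal enthalpy. Class aside, over 8,144 computed steps in which one molecule becomes two, none larger than 24 non-hydrogen atoms, the median correction is -15.1 kcal/mol, four in five from -17.1 kcal/mol to -13.3 kcal/mol; for a step whose class is not counted, that gives: electronic reaction energy less 15.1 kcal/mol, margin 2.0 kcal/mol. The margin is too narrow for some kinds of splitting, though, which take off about 18 kcal/mol. Among 60 counted steps of this class the median correction is -14.1 kcal/mol; -14.3 kcal/mol to -13.6 kcal/mol holds four in five; this step lies over that range. The class's rule gives a further step's reaction energy in free energy as its electronic reaction energy less 14.1 kcal/mol, give or take 0.5 kcal/mol, as far as that range reaches from the median; the two margins come from how far the corrections scatter; the error of the level itself is in neither. Here the rule by the count of molecules yields -13.9 kcal/mol and the calculation -12.0 kcal/mol: a gap of 1.9 kcal/mol, inside that rule's margin of 2.0 kcal/mol. The class's rule, worked likewise: 1.2 kcal/mol less 14.1 kcal/mol gives -12.9 kcal/mol, 0.9 kcal/mol from the computed -12.0 kcal/mol, outside the class's margin of 0.5 kcal/mol; the nearer estimate is the class's.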